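`CO[Si](OC)(OC)[C@@H:6]([O:7][CH:8]=[CH2:1])[CH:2]=[CH2:5]`

One group changes between these two rearrangements: the group on C6 is trimethoxysilyl in one member and 4-pyridyl in the other, and nothing else differs. The trimethoxysilyl member runs as `CO[Si](OC)(OC)[C@@H:6]([O:7][CH:8]=[CH2:1])[CH:2]=[CH2:5]>>CO[Si](OC)(OC)/[CH:6]=[CH:2]\[CH2:5][CH2:1][CH:8]=[O:7]`. The 4-pyridyl member starts from `C=CO[C@@H](C=C)c1ccncc1` and ends at `O=CCC/C=C\c1ccncc1`.

Read the drawing from C6. This carbon carries the varied group, the oxygen O7 and the vinyl carbon C2. O7 is bonded to C8, and C8 is double-bonded to the methylene end C1. C2 is double-bonded to the methylene end C5. That makes a chain of six atoms, C1, C8, O7, C6, C2, C5, and its two ends are the atoms that join. In the product C1-C5 is a new bond and O7-C6 is lost. C8-O7 rises to a double bond, and so does C6-C2, while C1-C8 and C2-C5 drop to single bonds.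

The varied group sits directly on an atom that loses a bond, two bonds away from C5, one end of the forming bond. Does swapping this group move the barrier, and in which direction? What happens at O7-C6, the bond on the carbon that carries the group? What happens at C1-C5, at the other end of the chain? And where does each member end up?

Energies are given in electronic energy at ωB97M-V/def2-TZVP//B3LYP-D3(BJ)/def2-SVP in the gas phase and a barrier is counted from the reactant at its lowest located minimum, unless something else is named. In the calculation, going from the 4-pyridyl member to the trimethoxysilyl member lowers the barrier in electronic energy above the reactant at its lowest located minimum at ωB97M-V/def2-TZVP//B3LYP-D3(BJ)/def2-SVP in the gas phase by 1.8 kcal/mol, from 32.1 kcal/mol to 30.3 kcal/mol.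

Now to the transition states, bond by bond. The bond orders are of Wiberg's kind, in the IAO basis, at B3LYP-D3(BJ)/def2-SVP. How far has O7-C6 come in each member, and how far has C1-C5 come? The two members are about the same in the mean share of their change in bond order that the two forming and breaking bonds have made, the share of its change in bond order that C1-C5 has made, the share of its change in bond order that O7-C6 has made and the synchronicity, all at the transition state. Within each member the two bonds can also be set against each other. O7-C6 is further along than C1-C5 at the transition state of the 4-pyridyl member, and at the transition state of the trimethoxysilyl member, O7-C6 is further along than C1-C5.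

At the end of the path, the reaction energy in electronic energy between the reactant and the product, each at its lowest located minimum at ωB97M-V/def2-TZVP//B3LYP-D3(BJ)/def2-SVP in the gas phase for the trimethoxysilyl member, -21.0 kcal/mol, is lower than that for the 4-pyridyl member, -18.0 kcal/mol. Back at the barriers, the barrier in electronic energy above the reactant at its lowest located minimum at B3LYP-D3(BJ)/def2-SVP in the gas phase for the 4-pyridyl member, 25.8 kcal/mol, is higher than that for the trimethoxysilyl member, 22.8 kcal/mol.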